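`N[C:9](=O)[N:5](O)[CH2:7]O`

Four reacting atoms, C7, H7, C9 and N5, form the ring at the saddle point of this reaction: `N[C:9](=O)[N:5](O)[CH2:7]O>>O/[N:5]=[CH:7]/O.N[CH:9]=O`. In this step a carbon-hydrogen bond forms, a carbon-hydrogen bond breaks, a carbon-nitrogen bond breaks and a carbon-nitrogen single bond becomes a double bond; the steps of its class, steps that start from one molecule, taken from two public data sets and computed anew, all share this pattern of bonds between the same elements. For the class it counts which bonds change and which of them share an atom, nothing else in the molecule; no member has more than 10 non-hydrogen atoms. The starting molecule is a urea. Its carbonyl carbon C9 bears a double-bonded oxygen, an amino group and N5, and carries no hydrogen. N5, the second urea nitrogen, has no hydrogen either: besides C9 it bears a hydroxyl group and C7. C7 is a methylene carbon that bears H7, a second hydrogen, a hydroxyl group and N5. Two neighbouring atoms of the chain, N5 and C7, thus each carry a hydroxyl group. In the step, H7 passes from C7 to C9: C7-H7 breaks and C9-H7 forms. N5-C9 breaks, and this parts the urea between its carbonyl carbon and N5. C7-N5 rises to a double bond. The products are formamide, where C9 bears the former H7, its oxygen and the amino group, and a second molecule with a hydroxyl group and one hydrogen on C7 and a hydroxyl group on N5. The two barriers are taken from the minimum at the reactant end of the path; one level serves throughout, B3LYP-D3(BJ)/def2-SVP in the gas phase, for geometries and harmonic frequencies too; in this class one molecule passes through the saddle point. The energy that vibrations keep at absolute zero, the zero-point energy, differs between starting point and saddle point: that difference is added to the electronic barrier. -3.8 kcal/mol: that is the correction of this step, whose barrier is 73.0 kcal/mol in electronic energy and 69.2 kcal/mol with zero-point energy. Among 83 steps of this class the correction runs from -5.1 kcal/mol to -3.6 kcal/mol in four cases of five, with -4.1 kcal/mol as its median; the step told here lies inside that range. On a further step of the class take 4.1 kcal/mol off the electronic barrier and keep a margin of 1.0 kcal/mol: that held in at least four of five counted steps. Here: 68.9 kcal/mol with the median correction, 69.2 kcal/mol by the calculation: 0.3 kcal/mol apart, inside the margin.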